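Question: for the thermal elimination from `CS[C:4](=[S:6])[O:7][CH2:9][CH2:8]C(F)(F)F`, describe the step from its structures and state what barrier each of the levels applied to it gives.

The bonds change within a ring of six atoms at the saddle point: H8, C8, C9, O7, C4 and S6. Read with its labels, the reactant is `CS[C:4](=[S:6])[O:7][CH2:9][CH2:8]C(F)(F)F`. C4 carries a double bond to S6, a single bond to O7 and a methylthio group. O7 is joined to the methylene carbon C9, and C9 to C8, which bears the trifluoromethyl group and the hydrogen H8. The whole step is `CS[C:4](=[S:6])[O:7][CH2:9][CH2:8]C(F)(F)F>>CS[C:4]([SH:6])=[O:7].FC(F)(F)[CH:8]=[CH2:9]`.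

Going round the ring, H8-S6 forms, H8-C8 breaks and C9-O7 breaks. The bond C8-C9 rises to a double bond, and so the alkene `[CH2:9]=[CH:8]C(F)(F)F` is released. The bond O7-C4 rises to a double bond, while C4-S6 drops to a single bond, which leaves `CSC(=O)S` with H8 on sulfur. One bond forms and two bonds break, and one molecule becomes two.

The saddle point and the minima on both sides of it were optimised at B3LYP-D3(BJ)/def2-SVP in the gas phase. Each of the other levels is a single point on those geometries. Two questions are open. How high is the barrier for passing H8 across the ring at each level? And how does each number stand against that of the geometry's own level?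

As a convention for what comes next, energies are given in electronic energy at B3LYP-D3(BJ)/def2-SVP in the gas phase, unless something else is named, and a barrier is counted from the reactant at its lowest located minimum.

The geometry's own level yields a barrier of 41.1 kcal/mol in electronic energy above the reactant at its lowest located minimum at B3LYP-D3(BJ)/def2-SVP in the gas phase. Taking the other levels one name after another, the next entry is a barrier of 43.2 kcal/mol in electronic energy above the reactant at its lowest located minimum at B3LYP/6-31G(d)//B3LYP-D3(BJ)/def2-SVP in the gas phase. With the dispersion term named in the level, the calculation finds a barrier of 42.5 kcal/mol in electronic energy above the reactant at its lowest located minimum at B3LYP-D3(BJ)/6-31G(d)//B3LYP-D3(BJ)/def2-SVP in the gas phase. The remaining level returns a barrier of 48.3 kcal/mol in electronic energy above the reactant at its lowest located minimum at M06-2X/6-311+G(d,p)//B3LYP-D3(BJ)/def2-SVP in the gas phase.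

The reaction energies, from the reactant to the two separate products, are taken in the same order of levels. The starting value is a reaction energy of 17.1 kcal/mol in electronic energy between the separate, relaxed molecules of the two sides at B3LYP-D3(BJ)/def2-SVP in the gas phase. Next stands a reaction energy of 15.3 kcal/mol in electronic energy between the separate, relaxed molecules of the two sides at B3LYP/6-31G(d)//B3LYP-D3(BJ)/def2-SVP in the gas phase. Then comes a reaction energy of 20.0 kcal/mol in electronic energy between the separate, relaxed molecules of the two sides at B3LYP-D3(BJ)/6-31G(d)//B3LYP-D3(BJ)/def2-SVP in the gas phase. The series closes with a reaction energy of 16.9 kcal/mol in electronic energy between the separate, relaxed molecules of the two sides at M06-2X/6-311+G(d,p)//B3LYP-D3(BJ)/def2-SVP in the gas phase.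

Now the shifts of the barrier, again level by level. Set against B3LYP-D3(BJ)/def2-SVP, B3LYP/6-31G(d)//B3LYP-D3(BJ)/def2-SVP raises the barrier, counted from the reactant at its lowest located minimum, by 2.1 kcal/mol, both in electronic energy in the gas phase. Set against B3LYP-D3(BJ)/def2-SVP, B3LYP-D3(BJ)/6-31G(d)//B3LYP-D3(BJ)/def2-SVP raises the barrier, counted from the reactant at its lowest located minimum, by 1.4 kcal/mol, both in electronic energy in the gas phase. Set against B3LYP-D3(BJ)/def2-SVP, M06-2X/6-311+G(d,p)//B3LYP-D3(BJ)/def2-SVP raises the barrier, counted from the reactant at its lowest located minimum, by 7.2 kcal/mol, both in electronic energy in the gas phase.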